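`CO[CH2:7][C@H:3](C=O)[O:8][C:2](SC)=[S:6]>>CO/[CH:7]=[CH:3]/C=O.CS[C:2](=[O:8])[SH:6]`

`CS[C:2](=[S:6])[O:8][C@H:3](C=O)[CH2:7]C(F)(F)F>>CS[C:2]([SH:6])=[O:8].O=C/[CH:3]=[CH:7]/C(F)(F)F`

The two reactions shown share their class: either one, taken from left to right as drawn, is a Chugaev elimination.

The one change between the two: the group on C7 is a methoxy group in the methoxy member and a trifluoromethyl group in the trifluoromethyl member. On the left-hand side of each reaction stands a single molecule: C3 carries O8, O8 is bonded to C2, C2 has a double bond to S6, and C7, bonded to C3, carries H7. On the right-hand side stand two molecules. One is an aldehyde with a double bond between C7 and C3. The other is built around C2, with a double bond to O8 and with the former H7 now on S6. In both reactions H7-S6 forms, and H7-C7 and C3-O8 break. C7-C3 rises to a double bond, O8-C2 rises to a double bond, and C2-S6 drops to a single bond. On the left-hand side the changed group stands on C7, an atom whose bonds change, sharing that carbon with H7; it is next to C3, and O8, C2 and S6 are further off. On the right-hand side it stands on C7 again, at one end of the double bond of the aldehyde molecule, and the molecule around C2 does not contain it.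

Lower means more negative or less positive, and a lower member is named only where the two differ by more than 1.0 kcal/mol; what is compared throughout is the electronic reaction energy in the gas phase; structures are not part of the comparison: reactants and products are those optimised at B3LYP-D3(BJ)/def2-SVP for both levels; a reaction energy is, for both members, the difference between the separate, relaxed molecules of the two sides, left-hand side subtracted from right-hand side.

The methoxy member has a reaction energy of -6.9 kcal/mol at B3LYP/def2-SVP, the trifluoromethyl member one of 7.9 kcal/mol: a difference of 14.8 kcal/mol, and the methoxy member lies lower.

At B3LYP-D3(BJ)/def2-SVP the reaction energy of the methoxy member is -0.4 kcal/mol and that of the trifluoromethyl member 15.2 kcal/mol; the methoxy member's reaction energy is the lower of the two, by 15.6 kcal/mol.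

The difference, the trifluoromethyl member's reaction energy less the methoxy member's, is what a formal exchange would cost or give: the trifluoromethyl member's reaction forwards together with the methoxy member's backwards.

From B3LYP/def2-SVP to B3LYP-D3(BJ)/def2-SVP, +6.5 kcal/mol is the shift of the methoxy member's reaction energy and +7.3 kcal/mol that of the trifluoromethyl member's; the difference was +14.8 kcal/mol and becomes +15.6 kcal/mol: a change of 0.8 kcal/mol.

For 124 counted pairs from 141 reactions of the class, a pair's difference changes by a median of 1.0 kcal/mol, against 7.5 kcal/mol for a reaction energy alone, both as sizes; in eight pairs out of ten the change is 2.0 kcal/mol or less; a lower member can be named at B3LYP/def2-SVP in 94 pairs: at B3LYP-D3(BJ)/def2-SVP the same member is lower in 78, the other in 3, and the call is too close in 13; this pair is one of the pairs counted for the class.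

Looking ahead to the next pair of this class, the difference at B3LYP/def2-SVP serves as the estimate at B3LYP-D3(BJ)/def2-SVP, to within 2.0 kcal/mol eight times out of ten; the lower member stays the lower in 78 of 94 pairs that can be ranked; one reaction energy alone shifts by 7.5 kcal/mol in the median, at least double the 1.0 kcal/mol of a difference; agreement between the two settings is counted; the accuracy of either level is a separate matter.

The rule, applied to this pair, misses by 0.8 kcal/mol, within the 2.0 kcal/mol allowed; the methoxy member stays the lower member, at B3LYP/def2-SVP and at B3LYP-D3(BJ)/def2-SVP.

How often such an estimate holds was counted on some computed cases of the class; for further cases it may hold less often.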